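`C/[N+:5]([O-:7])=[CH:4]/C1CC1.C/[CH:6]=[CH:3]/CC#N`

I need two new bonds, C4-C3 and O7-C6, in this reaction: `C/[N+:5]([O-:7])=[CH:4]/C1CC1.C/[CH:6]=[CH:3]/CC#N>>C[N:5]1[O:7][C@@H:6](C)[C@H:3](CC#N)[C@H:4]1C1CC1`. The step drawn here, read from left to right, is a 1,3-dipolar cycloaddition of a nitrone to an alkene.

I start with the nitrone, `C/[N+:5]([O-:7])=[CH:4]/C1CC1`. N5 bears the positive charge and O7 the negative charge. N5 also carries a methyl group and is double-bonded to C4. C4 holds a cyclopropyl group and one hydrogen.

Now the alkene, `C/[CH:6]=[CH:3]/CC#N`. Its double bond joins C3 and C6. C6 carries a methyl group. C3 carries a cyanomethyl group. The cyano group at the end of that side chain takes no part in the drawn bond changes.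

So C4 gets joined to C3, and O7 gets joined to C6. C4-N5 drops to a single bond. C3-C6 drops to a single bond. N5 stays bonded to both C4 and O7. I write the ring out: N5, O7, C6, C3, C4, and back to N5.

The drawn product is `C[C@@H]1ON(C)[C@H](C2CC2)[C@H]1CC#N`. It holds a five-membered ring, and the cyclopropyl group stays as it was. I count three stereocentres in it, all on ring carbons. The charges drawn on the nitrone are gone from it. The transition state has the exo shape.

I follow the path now, from the reactant end to the product end. Before any number, I fix the terms: the level is B3LYP-D3(BJ)/def2-SVP in the gas phase, the energies are given in electronic energy and a barrier is counted from the complex of the two partners, unless something else is named. Bond orders are Wiberg bond orders in the IAO basis.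

What do C4-C3 and O7-C6 look like on the climb? The point at 49% of the stretch of the path in which the bonds change has an electronic energy at B3LYP-D3(BJ)/def2-SVP in the gas phase of 18.5 kcal/mol above the complex of the two partners, with 2.19 Å for C4-C3 (bond order 0.39), 2.07 Å for O7-C6 (0.36).

Where does the transition state lie? The transition state is reached at 51% of the stretch of the path in which the bonds change.

How high does it stand? The climb comes out as a barrier of 18.6 kcal/mol in electronic energy above the complex of the two partners at B3LYP-D3(BJ)/def2-SVP in the gas phase. Beside it stands a barrier of 21.4 kcal/mol in electronic energy above the complex of the two partners at ωB97M-V/def2-TZVP//B3LYP-D3(BJ)/def2-SVP in the gas phase.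

How far have the two forming bonds come there? The two forming bonds have made 41% of their change in bond order at the transition state, on average: by that measure (under 40% early, over 60% late) it is central; where it lies on the way, in per cent of the stretch, is another measure. The path runs in one stage.

I look at C4-C3 and O7-C6 once more, on the other side of the barrier. The point at 96% of the stretch of the path in which the bonds change has an electronic energy at B3LYP-D3(BJ)/def2-SVP in the gas phase of 7.5 kcal/mol below the complex of the two partners, with 1.65 Å for C4-C3 (bond order 0.91), 1.59 Å for O7-C6 (0.85).

The path goes on beyond the point at 96% of that stretch: the energy there is still 10.2 kcal/mol above the minimum at the product end of the path. The calculation gives a reaction energy of -17.7 kcal/mol in electronic energy between the minima at the two ends of the path at B3LYP-D3(BJ)/def2-SVP in the gas phase.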